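From the drawings alone, the dimethoxymethyl member: `CC[N+:8](=[CH2:2])[C-:4](C#N)[C:3](C(OC)OC)=[O:9]>>CC[N:8]1[CH2:2][O:9][C:3](C(OC)OC)=[C:4]1C#N`. The ethyl group sits on N8, C2 is a plain methylene end, the cyano group sits on C4, and O9 is the carbonyl oxygen on C3. C2-O9 forms, and it is the one new bond. Along the way N8-C2 drops to a single bond, C3-O9 drops to a single bond, and C4-C3 rises to a double bond. The product as drawn holds a five-membered ring.

The trifluoromethyl member is the same reaction with one change: `CC[N+:8](=[CH2:2])[C-:4](C#N)[C:3](C(F)(F)F)=[O:9]>>CC[N:8]1[CH2:2][O:9][C:3](C(F)(F)F)=[C:4]1C#N`. The change sits on C3, where the dimethoxymethyl group gives way to the trifluoromethyl group. C3 forms no new bond and breaks none. It is bonded to O9, one end of the new bond, and both C3-O9 and C4-C3 run through it.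

Open questions for these notes: what does the swap on C3 do to the barrier, how far has the new bond come at each transition state, and where does each step end?

A note to self on energies: unless the sentence names something else, read every energy as electronic energy at ωB97M-V/def2-TZVP on geometries from B3LYP-D3(BJ)/def2-SVP in the gas phase and every barrier as measured from the reactant at its lowest located minimum. On the barrier, from the trifluoromethyl member to the dimethoxymethyl member the barrier in electronic energy above the reactant at its lowest located minimum at ωB97M-V/def2-TZVP//B3LYP-D3(BJ)/def2-SVP in the gas phase goes down by 1.9 kcal/mol, from 8.6 kcal/mol to 6.7 kcal/mol.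

Now the two transition states. The change stands on the atom next to O9. The bond to ask about is C2-O9. For the numbers on it, the bond orders are of Wiberg's kind, in the IAO basis, at B3LYP-D3(BJ)/def2-SVP. How far has it come in each member? In the calculation, the share of its change in bond order that C2-O9 has made at the transition state of the trifluoromethyl member, 38%, and that at the transition state of the dimethoxymethyl member, 35%, are about the same. On where each saddle point lies, the transition state is early in both members.

Then the end of the step. Both products carry the varied group on C3 and the cyano group on C4, with a double bond between those two ring carbons. For the closed rings, the reaction energy in electronic energy between the reactant and the product, each at its lowest located minimum at ωB97M-V/def2-TZVP//B3LYP-D3(BJ)/def2-SVP in the gas phase for the trifluoromethyl member, -6.3 kcal/mol, is higher than that for the dimethoxymethyl member, -9.6 kcal/mol.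

To set beside the barriers from before, the barrier in electronic energy above the reactant at its lowest located minimum at B3LYP-D3(BJ)/def2-SVP in the gas phase for the dimethoxymethyl member, 8.3 kcal/mol, is lower than that for the trifluoromethyl member, 10.2 kcal/mol.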